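The question is which bonds change when this ester loses acetic acid, and what barrier the calculation gives for the step. Read from the structures in `C[Si](C)(C)C[CH2:1][CH2:3][O:4][C:5](C)=[O:2]>>C[C:5]([OH:2])=[O:4].C[Si](C)(C)C[CH:1]=[CH2:3]`, the reacting carbon C3 bears the ester oxygen O4 and two hydrogens, and its neighbour C1 bears H1, one further hydrogen and a methylene group that carries the trimethylsilyl group. The step drawn here, read from left to right, is an ester pyrolysis (syn elimination of an acid from a carboxylic or carbonic ester).

The reactant `C[C:5](=[O:2])[O:4][CH2:3][CH2:1]C[Si](C)(C)C` is an acetate ester: O4 links C3 to the carbonyl carbon C5, and C5 also bears a methyl group and the carbonyl oxygen O2. Counted along the chain from C3, C1 is the second carbon and the methylene joined to silicon is the third, which places the silicon on none of the reacting atoms.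

One bond forms and two break. H1-O2 forms and H1-C1 breaks, which gives O2 its hydrogen as the hydroxyl oxygen of acetic acid, `C[C:5](=[O:4])[OH:2]`. Within the ester group, O4-C5 rises to a double bond and C5-O2 drops to a single bond, and O4 becomes the carbonyl oxygen of the acid. C3-O4 breaks and C1-C3 rises to a double bond. The new alkene is allyltrimethylsilane, `[CH2:3]=[CH:1]C[Si](C)(C)C`, with C3 as its terminal methylene and C1 bearing one hydrogen and the silicon-bearing methylene. At the saddle point the reacting atoms H1, O2, C5, O4, C3 and C1 form a ring of six atoms.

Both barriers are electronic energies in the gas phase, counted from the reactant at its lowest located minimum, on geometries from B3LYP-D3(BJ)/def2-SVP. At B3LYP/def2-SVP this step's barrier is 48.5 kcal/mol, at B3LYP-D3(BJ)/def2-SVP 48.9 kcal/mol: a move by +0.4 kcal/mol. The 95 steps of its class computed alike show -0.2 kcal/mol in the median for that change, eight of ten between -1.1 kcal/mol and +0.7 kcal/mol: this step lies inside that span. The class's median move, -0.2 kcal/mol, is small: what counts on a next step of this class computed alike is the allowance: the barrier at B3LYP/def2-SVP with the median added came within 0.9 kcal/mol of the barrier at B3LYP-D3(BJ)/def2-SVP in eight of ten or more of these steps. For this step too the sum came within the allowance: 48.3 kcal/mol, 0.6 kcal/mol from its barrier at B3LYP-D3(BJ)/def2-SVP; without the median added the miss is 0.4 kcal/mol; this step is itself among the 95 steps counted.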